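`CO[C:2]1=[C:7](c2ccncc2)[CH2:3][C:8](=O)[O:5][CH2:1]1>>CO[C:2]([C:7](c1ccncc1)=[CH2:3])=[CH2:1].O=[C:8]=[O:5]`

`CO[C:2]1=[C:7](O[Si](C)(C)C)[CH2:3][C:8](=O)[O:5][CH2:1]1>>CO[C:2]([C:7](O[Si](C)(C)C)=[CH2:3])=[CH2:1].O=[C:8]=[O:5]`

Read from left to right, both reactions drawn here are of one class: each is a retro-hetero-Diels-Alder loss of carbon dioxide from a 3,6-dihydro-2-pyranone to a diene.

The single change between the two structures is the group on C7: the 4-pyridyl member carries a pyridine ring there, bonded through the ring carbon opposite its nitrogen, and the trimethylsiloxy member carries an oxygen that links C7 to a silicon bearing three methyl groups. Each reactant is a six-membered ring of five carbons and one oxygen, a cyclic ester. Going round the ring from the ring oxygen O5, the atoms are the carbonyl carbon C8, the methylene C3, the alkene carbons C7 and C2, and the methylene C1, which closes back onto O5. C2 bears a methoxy group in both members. In both reactions two bonds break, C3-C8 and C1-O5, and the ring opens into two fragments. No new bond forms between atoms that were apart. C3-C7 rises to a double bond, C2-C1 rises to a double bond, C7-C2 drops to a single bond, and O5-C8 rises to a double bond. The changed group stands on C7, an atom at neither end of a breaking bond; C7 is next to C3, one end of C3-C8, and its own bonds to C3 and C2 change order. The products are carbon dioxide, built from C8, O5 and the carbonyl oxygen, and a diene on the chain C3, C7, C2, C1 that carries the methoxy group and the changed group.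

One set of geometries, from B3LYP-D3(BJ)/def2-SVP, serves both kinds of energy, and the harmonic frequencies come from there too; either member's barrier starts from the reactant at its lowest located minimum; the level B3LYP-D3(BJ)/def2-SVP and the gas phase apply to every barrier here; which barrier is the lower is said only for gaps over 1.0 kcal/mol; zero-point-corrected means that the zero-point energy of the harmonic vibrations is added to the electronic energy. In electronic energy, the 4-pyridyl member has a barrier of 38.0 kcal/mol and the trimethylsiloxy member one of 30.8 kcal/mol; the trimethylsiloxy member's is the lower by 7.2 kcal/mol. The 4-pyridyl member's barrier stands at 35.7 kcal/mol and the trimethylsiloxy member's at 28.9 kcal/mol in the zero-point-corrected energy, a gap of 6.8 kcal/mol with the trimethylsiloxy member as the lower. With the change of the kind of energy the 4-pyridyl member's barrier moves by -2.3 kcal/mol and the trimethylsiloxy member's by -1.9 kcal/mol; the gap, the trimethylsiloxy member's barrier less the 4-pyridyl member's, goes from -7.2 kcal/mol to -6.8 kcal/mol: a move of 0.4 kcal/mol. Among 387 counted pairs that 306 reactions of the class form, a gap moves by 0.1 kcal/mol in the median where a barrier moves by 2.5 kcal/mol (sizes alone), and by 0.4 kcal/mol or less in eight pairs of ten; the order that is called in electronic energy, in 267 pairs, stands in the zero-point-corrected energy in 257, is turned round in none and is too close to call in 10; the count takes in this pair too. Should a further pair of this class come up, the estimate of the gap in the zero-point-corrected energy is the gap in electronic energy, to within 0.4 kcal/mol in eight cases of ten; the barriers themselves move at least twice as far: 2.5 kcal/mol in the median against 0.1 kcal/mol; how true the harmonic treatment is lies outside these numbers. Here the gap moves by 0.4 kcal/mol, which is within the allowance of 0.4 kcal/mol; the order of the two holds, with the trimethylsiloxy member the lower in electronic energy as in the zero-point-corrected energy.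

How often such an estimate holds was counted on some computed cases of the class; for further cases it may hold less often.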